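Notes to self on `O=c1o[cH:5][cH:2][cH:4][cH:3]1.Br[CH:9]=[CH2:1]>>O=C1O[C@H:5]2[CH:2]=[CH:4][C@@H:3]1[CH2:1][C@@H:9]2Br`. Bonds to make: C3-C1 and C5-C9, so two bonds form. No bond is drawn as breaking. C1-C9 drops to a single bond, C2-C5 and C3-C4 each drop to a single bond, and C4-C2 rises to a double bond. Reading the labels with care: in the ring of the left-hand molecule, C5 is bonded to the ring oxygen and C3 to the carbonyl carbon, and in the alkene the bromine stands on C9. C9 is the atom that bonds to C5, so the bromine ends up on the carbon next to C5. The product has a six-membered carbon ring, C3, C4, C2, C5, C9, C1, and the ester group bridges C3 and C5.

The step drawn here, read from left to right, is a Diels-Alder reaction of a 2-pyrone with an alkene.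

The saddle point and the minima on both sides were optimised at B3LYP-D3(BJ)/def2-SVP in gas phase. Every other level here is a single point on those structures. Open questions for this one saddle point: how high is the barrier at the geometry's own level, what does each other level give, and what part does the dispersion term play?

Unless something else is named, barriers are counted from the separated molecules and given in electronic energy, in the gas phase, at B3LYP-D3(BJ)/def2-SVP. Starting from the geometry's own level, the calculation gives a 16.7 kcal/mol barrier at B3LYP-D3(BJ)/def2-SVP in the gas phase, in electronic energy, above the separated molecules. Across the whole step it comes to a -27.6 kcal/mol reaction energy at B3LYP-D3(BJ)/def2-SVP in the gas phase, in electronic energy, between the separate, relaxed molecules of the two sides.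

Now the single points, one level after another, beginning with the same basis set and the same hybrid name. For the step the calculation has a 26.4 kcal/mol barrier at B3LYP/def2-SVP//B3LYP-D3(BJ)/def2-SVP in the gas phase, in electronic energy, above the separated molecules. The two sides stand apart by a -19.2 kcal/mol reaction energy at B3LYP/def2-SVP//B3LYP-D3(BJ)/def2-SVP in the gas phase, in electronic energy, between the separate, relaxed molecules of the two sides. As for the dispersion question, at B3LYP-D3(BJ)/def2-SVP, in electronic energy, the D3(BJ) dispersion term lowers the barrier, counted from the separated molecules, by 9.7 kcal/mol.

The next level keeps the basis set and changes the functional. The saddle point comes out with a 20.3 kcal/mol barrier at ωB97X-D/def2-SVP//B3LYP-D3(BJ)/def2-SVP in the gas phase, in electronic energy, above the separated molecules. For the two sides, this single point has a -34.2 kcal/mol reaction energy at ωB97X-D/def2-SVP//B3LYP-D3(BJ)/def2-SVP in the gas phase, in electronic energy, between the separate, relaxed molecules of the two sides. Against the geometry's own level, going from B3LYP-D3(BJ)/def2-SVP to ωB97X-D/def2-SVP//B3LYP-D3(BJ)/def2-SVP, in electronic energy in the gas phase, raises the barrier, counted from the separated molecules, by 3.6 kcal/mol.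

The remaining level changes functional and basis set in one go. Here the computed value is a 20.5 kcal/mol barrier at M06-2X/def2-TZVP//B3LYP-D3(BJ)/def2-SVP in the gas phase, in electronic energy, above the separated molecules. Its figure for the two sides is a -28.7 kcal/mol reaction energy at M06-2X/def2-TZVP//B3LYP-D3(BJ)/def2-SVP in the gas phase, in electronic energy, between the separate, relaxed molecules of the two sides. Set beside the geometry's own level, going from B3LYP-D3(BJ)/def2-SVP to M06-2X/def2-TZVP//B3LYP-D3(BJ)/def2-SVP, in electronic energy in the gas phase, raises the barrier, counted from the separated molecules, by 3.8 kcal/mol.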